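Notes to self on this one. In `C=C/[C:9](OC(C)(C)C)=[CH:8]\[CH:5]=[CH:6]/[CH3:3]>>C=C[C@H:9](OC(C)(C)C)/[CH:8]=[CH:5]\[CH:6]=[CH2:3]`, H3-C9 has to form and H3-C3 has to break. Reading the labels, C3 is the methyl carbon at one end of the chain and C9 is the carbon carrying the tert-butoxy group and a vinyl group, with C8, C5 and C6 lying between them. H3 has to pass from C3 to C9. Along the chain, C3-C6 rises to a double bond and C5-C8 rises to a double bond, while C6-C5 drops to a single bond and C8-C9 drops to a single bond. C9 ends up with four different groups on it: the former H3, the tert-butoxy group, the vinyl group and the rest of the chain.

As drawn, from left to right, this step is a [1,5]-sigmatropic hydrogen shift.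

The saddle point and the minima on both sides were optimised at B3LYP-D3(BJ)/def2-SVP in the gas phase, and every other level here is a single point on those geometries. What does each other level do to the barrier, in which direction and by how much? What barrier stands at each level? And what reaction energy comes with each?

Energies are given in electronic energy at B3LYP-D3(BJ)/def2-SVP in the gas phase and a barrier is counted from the reactant at its lowest located minimum, unless something else is named.

Start with the level that shares the basis set: going from B3LYP-D3(BJ)/def2-SVP to B3LYP/def2-SVP//B3LYP-D3(BJ)/def2-SVP, in electronic energy in the gas phase, raises the barrier, counted from the reactant at its lowest located minimum, by 3.1 kcal/mol. Now a different functional and a different basis set at once: going from B3LYP-D3(BJ)/def2-SVP to M06-2X/6-311+G(d,p)//B3LYP-D3(BJ)/def2-SVP, in electronic energy in the gas phase, raises the barrier, counted from the reactant at its lowest located minimum, by 1.2 kcal/mol. Keeping that functional and changing the basis set again, going from B3LYP-D3(BJ)/def2-SVP to M06-2X/def2-TZVP//B3LYP-D3(BJ)/def2-SVP, in electronic energy in the gas phase, raises the barrier, counted from the reactant at its lowest located minimum, by 2.2 kcal/mol. The remaining functional uses that same basis set: going from B3LYP-D3(BJ)/def2-SVP to ωB97X-D/def2-TZVP//B3LYP-D3(BJ)/def2-SVP, in electronic energy in the gas phase, raises the barrier, counted from the reactant at its lowest located minimum, by 1.6 kcal/mol.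

Now the barriers themselves, starting from the geometry's own level and then taking the levels in the same order.

Keeping the structures of the saddle point and of the minima on both sides as B3LYP-D3(BJ)/def2-SVP gave them, the barrier in electronic energy above the reactant at its lowest located minimum in the gas phase is 41.3 kcal/mol at B3LYP-D3(BJ)/def2-SVP, 44.4 kcal/mol at B3LYP/def2-SVP, 42.5 kcal/mol at M06-2X/6-311+G(d,p), 43.5 kcal/mol at M06-2X/def2-TZVP and 42.9 kcal/mol at ωB97X-D/def2-TZVP.

The two ends of the step get the same treatment, in the same order. The step carries a 12.3 kcal/mol reaction energy between the reactant and the product, each at its lowest located minimum, in electronic energy at B3LYP-D3(BJ)/def2-SVP in the gas phase. Next comes a 12.0 kcal/mol reaction energy between the reactant and the product, each at its lowest located minimum, in electronic energy at B3LYP/def2-SVP//B3LYP-D3(BJ)/def2-SVP in the gas phase. Then there is a 9.2 kcal/mol reaction energy between the reactant and the product, each at its lowest located minimum, in electronic energy at M06-2X/6-311+G(d,p)//B3LYP-D3(BJ)/def2-SVP in the gas phase. After that stands a 9.7 kcal/mol reaction energy between the reactant and the product, each at its lowest located minimum, in electronic energy at M06-2X/def2-TZVP//B3LYP-D3(BJ)/def2-SVP in the gas phase. The remaining entry is a 9.3 kcal/mol reaction energy between the reactant and the product, each at its lowest located minimum, in electronic energy at ωB97X-D/def2-TZVP//B3LYP-D3(BJ)/def2-SVP in the gas phase.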